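What the forecaster had in hand were the structures, the bonds that change, the level and the medium, while every number of the calculation stayed hidden from it. The case is the step `C[C:9](=[O:1])[CH:7]=[C:10]=[O:5].C=C[CH:3]=[O:6]>>C=C[C@@H:3]1[O:1][C:9](C)=[CH:7][C:10](=[O:5])[O:6]1`. The step drawn here, read from left to right, is a [4+2] cycloaddition of an alpha-oxoketene with a carbonyl compound to a 1,3-dioxin-4-one. Partner A is `C[C:9](=[O:1])[CH:7]=[C:10]=[O:5]`, which bears O1, O5, C7, C9 and C10, and partner B is `C=C[CH:3]=[O:6]`, which bears C3 and O6. In the drawing, C10 is the central carbon of the ketene unit, bonded to C7 and O5. O1 is bonded to C9, which also bears a methyl group. C3 bears the vinyl group and is the carbon of the carbonyl group with O6. Two bonds form, O1-C3 and C10-O6. The product carries a six-membered ring. C9-C7 rises to a double bond; O1-C9, C7-C10 and C3-O6 each drops to a single bond.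

The forecaster reasoned that C10 would be strongly electrophilic, since it carried a cumulated carbonyl. It expected the in-plane lone pair of O6 to attack C10 without disturbing the out-of-plane pi system. The forecaster judged O1 only modestly nucleophilic. It thought the electrophilicity of C3 softened by conjugation with the vinyl group. On this reasoning C10-O6 should be well developed at the transition state, and O1-C3 should be still long. The forecaster assumed a planar, pseudopericyclic route that would avoid the distortion penalty of a boat-like pericyclic geometry. It expected this route to keep the barrier from the prereactive complex low. The forecaster concluded that the transition state would be central, with one bond nearly formed and the other still distant.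

Now the calculation. The path has a single stage, and its saddle point has a single imaginary frequency of 164i cm-1. Between the ketene carbon and the aldehyde oxygen, the optimised structure has C10-O6 at 1.97 Å at the transition state. The forecast of 1.80 Å for C10-O6 is 0.17 Å shorter than the calculated value. Between the acetyl oxygen and the aldehyde carbon, the same structure has O1-C3 at 2.23 Å. The forecast of 2.30 Å for O1-C3 is 0.07 Å longer than the calculated value and counts as a hit. For comparison, the product has C10-O6 at 1.38 Å at the product end of the path and O1-C3 at 1.43 Å.

Lengths alone leave open what the saddle point looks like in terms of bonding, so the next quantity to consider is the bond order. The bond orders are of Wiberg's kind, in the IAO basis and the charges are IAO charges, at B3LYP-D3(BJ)/def2-SVP. For the two new bonds the saddle point shows O1-C3 with a bond order of 0.15 at the transition state and C10-O6 with a bond order of 0.28. Within partner A the same structure has C9-C7 with a bond order of 1.19, O1-C9 with a bond order of 1.65 and C7-C10 with a bond order of 1.46. Partner B contributes C3-O6 with a bond order of 1.64. Measured against the whole path, O1-C3 has made 15% of its change in bond order, and C10-O6 has made 28% of its change in bond order. On average the two forming bonds stand at 22% of their change in bond order. The blind forecast that the transition state would be central does not hold: the saddle point is early.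

That leaves the energies. Unless something else is named, an energy here is an electronic energy at ωB97M-V/def2-TZVP on geometries from B3LYP-D3(BJ)/def2-SVP in the gas phase, and a barrier is counted from the complex of the two partners. The cost of bringing each partner to its shape at the saddle point is compared directly: the electronic distortion energy of partner A at B3LYP-D3(BJ)/def2-SVP in the gas phase, 14.5 kcal/mol, is larger than that of partner B, 2.0 kcal/mol. Opposite these costs stands an electronic interaction energy of -16.9 kcal/mol between the two distorted partners at the transition state at B3LYP-D3(BJ)/def2-SVP in the gas phase. The step as a whole carries a -21.7 kcal/mol reaction energy in electronic energy between the minima at the two ends of the path at ωB97M-V/def2-TZVP//B3LYP-D3(BJ)/def2-SVP in the gas phase. What remains is the height of the saddle point, for which the calculation gives a 10.5 kcal/mol barrier in electronic energy above the complex of the two partners at ωB97M-V/def2-TZVP//B3LYP-D3(BJ)/def2-SVP in the gas phase. The blind forecast of 13.0 kcal/mol for the barrier in electronic energy above the complex of the two partners at ωB97M-V/def2-TZVP//B3LYP-D3(BJ)/def2-SVP in the gas phase lies 2.5 kcal/mol over the calculated value.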